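Look first at the step as drawn: `CS(=O)(=O)[N:9]=[N+:4]=[N-:5].CC(C)(C)[C:2]#[CH:3]>>CC(C)(C)[c:2]1[n:9](S(C)(=O)=O)[n:4][n:5][cH:3]1`. What sits on the reacting atoms? N9 carries a sulfonyl group with a methyl on its sulfur, and N9 is joined to N4, which is joined to the end atom N5. On the alkyne, C2 bears the tert-butyl group and C3 bears a hydrogen. As drawn, from left to right, this step is a 1,3-dipolar cycloaddition of an azide to an alkyne. Which bonds must form? You can read them off the product: N9-C2 and N5-C3, and they close a ring of five atoms. The sulfonyl group and the tert-butyl group now stand on neighbouring ring atoms.

How high should the climb be? From the structures alone, the forecaster reasoned that the sulfonyl group pulls electron density from the azide. It reasoned that this makes the azide a good acceptor toward the alkyl-substituted alkyne. That match should hold the barrier below that of an ordinary alkyl azide with a plain alkyne. The forecaster expected a penalty on the other side, since the sulfonyl group on N9 would have to approach C2 with its tert-butyl group. That meeting of two large groups should raise the barrier. The forecaster judged the barrier by balancing the two effects.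

And the end of the path? The forecaster expected the step to run downhill, since a carbon-carbon pi bond and the azide pi system would give way to two new sigma bonds and a triazole ring. It reasoned that the two neighbouring groups would cost some of that gain in the product. It thought the ring next to the sulfonylated nitrogen would be less stabilised than a simple alkyl triazole.

Now to the calculation. In what follows, the level is ωB97M-V/def2-TZVP//B3LYP-D3(BJ)/def2-SVP in the gas phase, the energies are given in electronic energy and a barrier is counted from the separated molecules, unless something else is named. For this saddle point the calculation gives a barrier of 17.8 kcal/mol above the separated molecules, in electronic energy at ωB97M-V/def2-TZVP//B3LYP-D3(BJ)/def2-SVP in the gas phase. The blind forecast of 26.0 kcal/mol for the barrier in electronic energy above the separated molecules at ωB97M-V/def2-TZVP//B3LYP-D3(BJ)/def2-SVP in the gas phase proved 8.2 kcal/mol too high.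

What do other levels make of the same saddle point? On the geometries optimised at B3LYP-D3(BJ)/def2-SVP, the saddle point's and those of the minima on both sides, the barrier in electronic energy above the separated molecules in the gas phase comes to 9.8 kcal/mol at B3LYP-D3(BJ)/def2-SVP, 8.7 kcal/mol at B3LYP-D3(BJ)/6-31G(d), 14.9 kcal/mol at M06-2X/6-31G(d), 16.5 kcal/mol at ωB97X-D/6-311+G(d,p) and 17.8 kcal/mol at ωB97M-V/def2-TZVP. Start from the level of the geometries: going from B3LYP-D3(BJ)/def2-SVP to B3LYP-D3(BJ)/6-31G(d)//B3LYP-D3(BJ)/def2-SVP, in electronic energy in the gas phase, lowers the barrier, counted from the separated molecules, by 1.1 kcal/mol. Next, going from B3LYP-D3(BJ)/def2-SVP to M06-2X/6-31G(d)//B3LYP-D3(BJ)/def2-SVP, in electronic energy in the gas phase, raises the barrier, counted from the separated molecules, by 5.1 kcal/mol. Finally, going from B3LYP-D3(BJ)/def2-SVP to ωB97X-D/6-311+G(d,p)//B3LYP-D3(BJ)/def2-SVP, in electronic energy in the gas phase, raises the barrier, counted from the separated molecules, by 6.7 kcal/mol.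

Last comes the medium, with two solvents in two continuum models each. First solvent, first model: going from the gas phase to a conductor-like polarizable continuum model of acetonitrile at B3LYP-D3(BJ)/def2-SVP, in electronic energy, raises the barrier, counted from the separated molecules, by 2.4 kcal/mol. Same solvent, second model: going from the gas phase to the SMD (solvation model based on density) continuum model of acetonitrile at B3LYP-D3(BJ)/def2-SVP, in electronic energy, raises the barrier, counted from the separated molecules, by 1.2 kcal/mol. Second solvent, first model: going from the gas phase to a conductor-like polarizable continuum model of toluene at B3LYP-D3(BJ)/def2-SVP, in electronic energy, raises the barrier, counted from the separated molecules, by 1.4 kcal/mol. Same solvent, second model: going from the gas phase to the SMD (solvation model based on density) continuum model of toluene at B3LYP-D3(BJ)/def2-SVP, in electronic energy, moves the barrier, counted from the separated molecules, by 0.3 kcal/mol: the two values count as about the same.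

Where does the step lead? The path closes with a -58.7 kcal/mol reaction energy between the minima at the two ends of the path, in electronic energy at ωB97M-V/def2-TZVP//B3LYP-D3(BJ)/def2-SVP in the gas phase. It shows a -59.3 kcal/mol reaction energy between the minima at the two ends of the path, in electronic energy at B3LYP-D3(BJ)/def2-SVP in the gas phase. The step has a -63.7 kcal/mol reaction energy between the separate, relaxed molecules of the two sides, in electronic energy at ωB97M-V/def2-TZVP//B3LYP-D3(BJ)/def2-SVP in the gas phase. The blind forecast of -52.0 kcal/mol for the reaction energy in electronic energy between the separate, relaxed molecules of the two sides at ωB97M-V/def2-TZVP//B3LYP-D3(BJ)/def2-SVP in the gas phase proved 11.7 kcal/mol too high.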